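Take the reaction as drawn, and keep your eye on the groups at its reacting atoms: `C=CC[N+:9](=[CH2:8])[O-:7].NC(=O)[CH:1]=[CH2:6]>>C=CC[N:9]1[CH2:8][C@H:1](C(N)=O)[CH2:6][O:7]1`. As drawn, from left to right, this step is a 1,3-dipolar cycloaddition of a nitrone to an alkene.

What sits on the nitrone? Its centre is N9, which carries a positive formal charge and has three neighbours. One is O7, a terminal oxygen with a negative formal charge. One is C8, a methylene end joined to N9 by a double bond, bearing two hydrogens and nothing else. The third is the allyl group, attached to N9 through its own methylene carbon, with its carbon-carbon double bond at the far end of the chain.

Now the alkene. Its double bond runs between C1 and C6. C1 bears one hydrogen and the amide group, attached through the carbonyl carbon, and C6 is a methylene end with two hydrogens. You can see that the two ends of this double bond differ: one carries a substituent, the other does not.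

Which atom meets which? Two bonds form, and the labels tell you where. C8-C1 forms, joining the methylene end of the nitrone to the carbon that bears the amide group. O7-C6 forms, joining the oxygen of the nitrone to the methylene end of the alkene. C8-N9 drops to a single bond, and C1-C6 drops to a single bond.

And what is new in the product? It has a ring of five atoms, closed by those two new bonds, and N9 and O7 carry no formal charge in it. The ring bears the allyl group on N9 and the amide group on C1, now a stereocentre.

The geometries come from B3LYP-D3(BJ)/def2-SVP; the barriers, electronic energies in the gas phase, count from the separated molecules. The path computed for this step runs through the exo saddle point. This step's barrier is 8.7 kcal/mol at M06-2X/def2-TZVP and 8.6 kcal/mol at ωB97M-V/def2-TZVP: it moves by -0.1 kcal/mol. Its class, 299 steps computed alike, has a median of -0.7 kcal/mol for that change, with eight of ten from -1.3 kcal/mol to -0.2 kcal/mol: this step lies over the upper end of that span. For a next step of this class computed alike: add the class's median to the barrier at M06-2X/def2-TZVP and allow for 0.6 kcal/mol: so near the sum came to the barrier at ωB97M-V/def2-TZVP in eight of ten or more of these steps. Held against this step: the sum, 8.0 kcal/mol, lies 0.6 kcal/mol from the barrier at ωB97M-V/def2-TZVP, 8.6 kcal/mol: inside the allowance.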